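In `CC(=O)[N:5]=[S@@:4](C(C)C)[CH2:2][C:6](C)=[CH2:9]>>CC(=O)[N:5]([CH2:9][C:6](C)=[CH2:2])[S:4]C(C)C`, the sulfur S4 of the reactant carries three groups as drawn: an isopropyl group, the methylene carbon C2, and N5, to which it is drawn with a double bond. S4 is drawn with a defined configuration. N5 bears an acetyl group, whose carbonyl carbon is bonded directly to the nitrogen. C2 is bonded to C6, which bears a methyl group and is double-bonded to the terminal methylene carbon C9.

As drawn, from left to right, this step is a [2,3] rearrangement of an allyl sulfilimine to an N-allyl sulfenamide.

The three-carbon unit C2, C6, C9 is the part that changes its point of attachment. The C2-S4 bond breaks and the new C9-N5 bond forms. Within the unit, C9-C6 drops to a single bond and C6-C2 rises to a double bond. The nitrogen-sulfur bond, drawn double in the reactant, is drawn single in the product. In the product, N5 bears the acetyl group, S4 and C9; S4 bears N5 and the isopropyl group; C2 is the terminal methylene carbon of the new double bond.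

Counted from the reactant at its lowest located minimum: electronic energies, gas phase, geometries from B3LYP-D3(BJ)/def2-SVP throughout. +11.0 kcal/mol: by so much this step's barrier moves from B3LYP-D3(BJ)/def2-SVP, 14.2 kcal/mol, to ωB97M-V/def2-TZVP, 25.2 kcal/mol. The median move among 70 steps of its class computed alike is +10.6 kcal/mol; the middle eight tenths reach from +9.0 kcal/mol to +12.0 kcal/mol: this step lies inside that span. What carries over to a next step computed alike is the barrier at B3LYP-D3(BJ)/def2-SVP plus the class's median, with an allowance of 1.6 kcal/mol, as an estimate of the barrier at ωB97M-V/def2-TZVP: it held in eight of ten or more of these steps. With nothing added this step's barrier at B3LYP-D3(BJ)/def2-SVP lies 11.0 kcal/mol from the one at ωB97M-V/def2-TZVP; the class's median brings it to 24.8 kcal/mol, which is 0.4 kcal/mol off: within the allowance. This step is one of the 70 steps counted.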